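Look at the drawing before anything else. `Brc1ccc(/[N:4]=[CH:5]/[CH:3]=[N+:2]=[N-:7])cc1>>Brc1ccc(-[n:4]2[n:7][n:2][cH:3][cH:5]2)cc1` On N4 sits a benzene ring that carries bromine para to that nitrogen, and N4 is double-bonded to C5. C5 bears one hydrogen and is joined to C3, which bears one hydrogen too and carries the diazo group, with N2 in the middle and N7 at the end. What has to happen? N4-N7 forms. The product is a five-membered ring of three nitrogens and two carbons, with the aryl group on a ring nitrogen. The step drawn here, read from left to right, is a ring closure of an alpha-diazoimine to a 1,2,3-triazole.

The saddle point and the minima on both sides were optimised at B3LYP-D3(BJ)/def2-SVP, and every other level you meet today is a single point on those structures. Two questions stand open. How high is the barrier, and how far does its number differ from level to level?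

Unless something else is named, an energy here is an electronic energy at B3LYP-D3(BJ)/def2-SVP in the gas phase and a barrier is counted from the reactant at its lowest located minimum. Start at home, where you find a barrier of 7.5 kcal/mol at B3LYP-D3(BJ)/def2-SVP in the gas phase, in electronic energy, above the reactant at its lowest located minimum. The whole step comes out with a -17.5 kcal/mol reaction energy at B3LYP-D3(BJ)/def2-SVP in the gas phase, in electronic energy, between the reactant and the product, each at its lowest located minimum.

Now change the basis set and keep the functional. What stands at B3LYP-D3(BJ)/6-31G(d)? You get a barrier of 7.2 kcal/mol at B3LYP-D3(BJ)/6-31G(d)//B3LYP-D3(BJ)/def2-SVP in the gas phase, in electronic energy, above the reactant at its lowest located minimum. Beside it stands a -18.5 kcal/mol reaction energy at B3LYP-D3(BJ)/6-31G(d)//B3LYP-D3(BJ)/def2-SVP in the gas phase, in electronic energy, between the reactant and the product, each at its lowest located minimum. And the shift? From B3LYP-D3(BJ)/def2-SVP to B3LYP-D3(BJ)/6-31G(d)//B3LYP-D3(BJ)/def2-SVP the barrier, counted from the reactant at its lowest located minimum, moves by 0.3 kcal/mol: the two values count as about the same; both barriers are in electronic energy in the gas phase.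

Take the other basis set, B3LYP-D3(BJ)/def2-TZVP. Here the calculation has a barrier of 8.8 kcal/mol at B3LYP-D3(BJ)/def2-TZVP//B3LYP-D3(BJ)/def2-SVP in the gas phase, in electronic energy, above the reactant at its lowest located minimum. For the whole step you read a -15.2 kcal/mol reaction energy at B3LYP-D3(BJ)/def2-TZVP//B3LYP-D3(BJ)/def2-SVP in the gas phase, in electronic energy, between the reactant and the product, each at its lowest located minimum. Set that barrier against the home value: from B3LYP-D3(BJ)/def2-SVP to B3LYP-D3(BJ)/def2-TZVP//B3LYP-D3(BJ)/def2-SVP the barrier, counted from the reactant at its lowest located minimum, rises by 1.3 kcal/mol; both barriers are in electronic energy in the gas phase.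

Next comes a second functional, on the first of those basis sets: M06-2X/6-31G(d). What do you find? You find a barrier of 10.6 kcal/mol at M06-2X/6-31G(d)//B3LYP-D3(BJ)/def2-SVP in the gas phase, in electronic energy, above the reactant at its lowest located minimum. With it goes a -22.8 kcal/mol reaction energy at M06-2X/6-31G(d)//B3LYP-D3(BJ)/def2-SVP in the gas phase, in electronic energy, between the reactant and the product, each at its lowest located minimum. From B3LYP-D3(BJ)/def2-SVP to M06-2X/6-31G(d)//B3LYP-D3(BJ)/def2-SVP the barrier, counted from the reactant at its lowest located minimum, rises by 3.1 kcal/mol; both barriers are in electronic energy in the gas phase.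

One level remains, a third functional on the second basis set: PBE0-D3(BJ)/def2-TZVP. Its single point yields a barrier of 8.8 kcal/mol at PBE0-D3(BJ)/def2-TZVP//B3LYP-D3(BJ)/def2-SVP in the gas phase, in electronic energy, above the reactant at its lowest located minimum. The step as a whole carries a -22.1 kcal/mol reaction energy at PBE0-D3(BJ)/def2-TZVP//B3LYP-D3(BJ)/def2-SVP in the gas phase, in electronic energy, between the reactant and the product, each at its lowest located minimum. And the shift here? From B3LYP-D3(BJ)/def2-SVP to PBE0-D3(BJ)/def2-TZVP//B3LYP-D3(BJ)/def2-SVP the barrier, counted from the reactant at its lowest located minimum, rises by 1.3 kcal/mol; both barriers are in electronic energy in the gas phase.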